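`CO[C:7]1=[C:5](C)[N:1](c2ccccc2)[C:3](=[O:6])[C:4]1=[O:10]`

The question asks which computed quantity goes along with the barrier when the group on C7 is varied in the loss of carbon monoxide from a five-membered ring.

In the methoxy member, `CO[C:7]1=[C:5](C)[N:1](c2ccccc2)[C:3](=[O:6])[C:4]1=[O:10]`, the ring runs from N1 to C3, C4, C7 and C5 and back to N1. N1 carries a phenyl group and C5 a methyl group. C3 and C4 each carry a doubly bonded oxygen, and a double bond joins C7 to C5. The whole step reads `CO[C:7]1=[C:5](C)[N:1](c2ccccc2)[C:3](=[O:6])[C:4]1=[O:10]>>CO[C:7](/[C:5](C)=[N:1]/c1ccccc1)=[C:4]=[O:10].[C-:3]#[O+:6]`. In every member N1-C3 breaks and C3-C4 breaks, two bonds in all, and C3 leaves with its oxygen as `[C-]#[O+]`. The ring opens to a chain, in the methoxy member `CO[C:7](=[C:4]=[O:10])/[C:5](C)=[N:1]/c1ccccc1`: N1-C5 rises to a double bond, C7-C5 drops to a single bond and C4-C7 rises to a double bond, while C3-O6 rises to a triple bond in the departing carbon monoxide.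

The group that varies sits on C7, one bond from C4 and from C5, and two bonds from C3 and from N1. Three members bind C7 to an oxygen: methoxy, ethoxy `CCO[C:7]1=[C:5](C)[N:1](c2ccccc2)[C:3](=[O:6])[C:4]1=[O:10]` and acetoxy `CC(=O)O[C:7]1=[C:5](C)[N:1](c2ccccc2)[C:3](=[O:6])[C:4]1=[O:10]`, whose oxygen carries a carbonyl group. Two members bind C7 to a carbon: methoxymethyl `COCC1=C(C)N(c2ccccc2)C(=O)C1=O`, with its oxygen one atom further out, and methyl `CC1=C(C)N(c2ccccc2)C(=O)C1=O`.

How high is the climb for each member? Energies are given in electronic energy at ωB97M-V/def2-TZVP//B3LYP-D3(BJ)/def2-SVP in the gas phase, unless something else is named, and a barrier is counted from the minimum at the reactant end of the path. Comparing one member of each kind, the barrier in electronic energy above the minimum at the reactant end of the path at ωB97M-V/def2-TZVP//B3LYP-D3(BJ)/def2-SVP in the gas phase for the methoxy member, 44.6 kcal/mol, is higher than that for the methoxymethyl member, 41.2 kcal/mol. Within the oxygen-bound kind, the barrier in electronic energy above the minimum at the reactant end of the path at ωB97M-V/def2-TZVP//B3LYP-D3(BJ)/def2-SVP in the gas phase for the acetoxy member, 43.5 kcal/mol, is lower than that for the ethoxy member, 45.0 kcal/mol. The remaining member has a barrier for the methyl member of 43.8 kcal/mol in electronic energy above the minimum at the reactant end of the path at ωB97M-V/def2-TZVP//B3LYP-D3(BJ)/def2-SVP in the gas phase. Set side by side, these values span a range of 3.8 kcal/mol between the lowest and the highest value of the barrier in electronic energy above the minimum at the reactant end of the path at ωB97M-V/def2-TZVP//B3LYP-D3(BJ)/def2-SVP in the gas phase in the series.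

Now the reaction energy of each member. Two of the oxygen-bound groups give a reaction energy for the methoxy member of 31.4 kcal/mol in electronic energy between the minima at the two ends of the path at ωB97M-V/def2-TZVP//B3LYP-D3(BJ)/def2-SVP in the gas phase and a reaction energy for the ethoxy member of 32.4 kcal/mol in electronic energy between the minima at the two ends of the path at ωB97M-V/def2-TZVP//B3LYP-D3(BJ)/def2-SVP in the gas phase. The acetoxy ring comes to a reaction energy for the acetoxy member of 30.7 kcal/mol in electronic energy between the minima at the two ends of the path at ωB97M-V/def2-TZVP//B3LYP-D3(BJ)/def2-SVP in the gas phase. The carbon-bound groups give a reaction energy for the methoxymethyl member of 26.3 kcal/mol in electronic energy between the minima at the two ends of the path at ωB97M-V/def2-TZVP//B3LYP-D3(BJ)/def2-SVP in the gas phase and a reaction energy for the methyl member of 27.9 kcal/mol in electronic energy between the minima at the two ends of the path at ωB97M-V/def2-TZVP//B3LYP-D3(BJ)/def2-SVP in the gas phase. Does the reaction energy go along with the barrier here? Among the five members, in every pair that differs in both, the lower barrier in electronic energy above the minimum at the reactant end of the path at ωB97M-V/def2-TZVP//B3LYP-D3(BJ)/def2-SVP in the gas phase goes with the lower reaction energy between the minima at the two ends of the path; in one further pair the barrier differs though the reaction energy does not.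

The next quantities belong to the transition state. Turning to that point of the path, the charges are IAO charges and the bond orders are of Wiberg's kind, in the IAO basis, at B3LYP-D3(BJ)/def2-SVP. As for its position, the transition state is late in all five members. Which distances do N1-C3 and C3-C4 have at that point? The oxygen-bound groups give 2.22 Å for N1-C3 and 2.34 Å for C3-C4 at the transition state of the methoxy member, 2.24 Å for N1-C3 and 2.36 Å for C3-C4 at the transition state of the ethoxy member and 2.26 Å for N1-C3 and 2.39 Å for C3-C4 at the transition state of the acetoxy member. The carbon-bound groups give 2.16 Å for N1-C3 and 2.31 Å for C3-C4 at the transition state of the methoxymethyl member and 2.16 Å for N1-C3 and 2.31 Å for C3-C4 at the transition state of the methyl member. Does the N1-C3 distance at the transition state go along with the barrier? Among the five members, in four of the five pairs that differ in both, the lower barrier in electronic energy above the minimum at the reactant end of the path at ωB97M-V/def2-TZVP//B3LYP-D3(BJ)/def2-SVP in the gas phase goes with the shorter N1-C3 distance at the transition state, in the other one with the longer; in two further pairs the barrier differs though that distance does not. And the C3-C4 distance at the transition state? Among the five members, in three of the four pairs that differ in both, the lower barrier in electronic energy above the minimum at the reactant end of the path at ωB97M-V/def2-TZVP//B3LYP-D3(BJ)/def2-SVP in the gas phase goes with the shorter C3-C4 distance at the transition state, in the other one with the longer; in three further pairs the barrier differs though that distance does not.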